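`[H]/N=[C:2](/C)[CH:5](O)[C:4](=C)[OH:3]`

As drawn, the carbon C5, which bears a hydroxyl group, stands between the imine carbon C2 and the carbon C4, which carries the hydroxyl oxygen O3: `[H]/N=[C:2](/C)[CH:5](O)[C:4](=C)[OH:3]>>C=[C:4]=[CH:5]O.[H]/N=[C:2](/C)[OH:3]`. The steps of one class all share one pattern of changing bonds between the same elements; in this step a carbon-oxygen bond forms, a carbon-carbon bond breaks, a carbon-oxygen bond breaks and a carbon-carbon single bond becomes a double bond; the members are steps that start from one molecule, taken from two public data sets and computed anew. For the class it counts which bonds change and which of them share an atom, nothing else in the molecule; no member has more than 10 non-hydrogen atoms.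

The reactant is an open chain of five carbons. C2 bears a methyl group and a double bond to a nitrogen that carries one hydrogen, and its remaining bond runs to C5. C5 bears one hydrogen beside its hydroxyl group. C4 bears a terminal methylene group through a double bond, and O3, with its hydrogen, is singly bonded to C4. In this step C2-O3 forms, C5-C2 breaks, C4-O3 breaks, and C5-C4 rises to a double bond. At the saddle point the reacting atoms C2, O3, C4 and C5 form a ring of four atoms. The one reactant molecule gives two product molecules. One is the allene `C=[C:4]=[CH:5]O`, in which C4 stands between two double bonds, one of them to C5, and bears no oxygen. The other is `[H]/N=[C:2](/C)[OH:3]`, in which C2 bears O3 as a hydroxyl group in the place of its former bond to C5.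

Counted from the minimum at the reactant end of the path: electronic energies, gas phase, geometries from B3LYP-D3(BJ)/def2-SVP throughout. Between B3LYP/def2-SVP and B3LYP-D3(BJ)/def2-SVP this step's barrier moves by +0.3 kcal/mol: from 88.7 kcal/mol to 89.0 kcal/mol. That move has a median of -0.1 kcal/mol in its class (343 steps computed alike) and runs from -0.8 kcal/mol to +0.4 kcal/mol in eight of ten: this step lies inside that span. A small median move, -0.1 kcal/mol: the allowance is what to mind; for a next step of this class computed alike, add the class's median to its barrier at B3LYP/def2-SVP and allow 0.7 kcal/mol either way for the barrier at B3LYP-D3(BJ)/def2-SVP: eight of ten or more of the counted steps lay inside. This step itself: 88.7 kcal/mol at B3LYP/def2-SVP against 89.0 kcal/mol at B3LYP-D3(BJ)/def2-SVP, 0.3 kcal/mol apart; with the median added 88.6 kcal/mol, 0.4 kcal/mol apart: within the allowance; for this one step adding the median widens the miss. The 343 steps counted include this step.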